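`CC(=O)[N-:1][N+:5](C)=[CH2:9].C1CC1[CH:6]=[CH2:8]>>CC(=O)[N:1]1[N:5](C)[CH2:9][CH2:8][C@@H:6]1C1CC1`

`CC(=O)[N-:1][N+:5](C)=[CH2:9].CC(=O)O[CH:6]=[CH2:8]>>CC(=O)O[C@@H:6]1[N:1](C(C)=O)[N:5](C)[CH2:9][CH2:8]1`

The two reactions shown share their class: either one, taken from left to right as drawn, is a 1,3-dipolar cycloaddition of an azomethine imine to an alkene.

Only one thing differs between the two: the group on C6, cyclopropyl in the cyclopropyl member and acetoxy in the acetoxy member. The cyclopropyl group is bound to C6 through a ring carbon, the acetoxy group through its single-bonded oxygen. Left-hand side, each member: two molecules. One is the azomethine imine, with N1 carrying the acetyl group and the formal negative charge, and N5 carrying the methyl group, the formal positive charge and a double bond to the methylene carbon C9. The other is the alkene, with C6 double-bonded to the terminal carbon C8. Right-hand side, each member: one neutral molecule containing a five-membered ring of two nitrogens and three carbons. Ring order by label: N1, N5, C9, C8, C6. New on the right in both members: the C9-C8 bond and the N1-C6 bond. C9-N5 drops to a single bond, and so does C8-C6. The formal charges on N1 and N5 are gone. On the left, the changed group sits on alkene carbon C6, an atom whose bonds change. On the right, it sits on that same atom, now the ring carbon bonded to N1 and C8.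

The four reaction energies are computed at B3LYP-D3(BJ)/def2-SVP for the gas phase; a reaction energy is, for both members, the difference between the separate, relaxed molecules of the two sides, left-hand side subtracted from right-hand side; two reaction energies within 1.0 kcal/mol of each other are too close to call; otherwise the more negative one is named as the lower; the four numbers rest on the structures optimised at B3LYP-D3(BJ)/def2-SVP, on which the harmonic frequencies are computed at the same level; zero-point correction means adding, for each molecule, the energy that its harmonic vibrations keep at absolute zero.

In electronic energy the reaction energy of the cyclopropyl member is -48.9 kcal/mol and that of the acetoxy member -50.4 kcal/mol: a difference of 1.5 kcal/mol, and the acetoxy member lies lower.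

In the zero-point-corrected energy, -44.0 kcal/mol is computed as the reaction energy of the cyclopropyl member, -45.7 kcal/mol as that of the acetoxy member; the difference comes to 1.7 kcal/mol, and the lower value belongs to the acetoxy member.

The difference, the acetoxy member's reaction energy less the cyclopropyl member's, is what a formal exchange would cost or give: the acetoxy member's reaction forwards together with the cyclopropyl member's backwards.

On going from electronic energy to the zero-point-corrected energy the reaction energy of the cyclopropyl member shifts by +4.9 kcal/mol, the one of the acetoxy member by +4.7 kcal/mol; that takes the difference from -1.5 kcal/mol to -1.7 kcal/mol: a change of 0.2 kcal/mol.

For 113 pairs from 146 reactions of the class, the median shift of a reaction energy is 4.8 kcal/mol in size, the median change of a difference 0.3 kcal/mol; eight in ten differences change by 0.5 kcal/mol or less; ranking is possible in electronic energy for 82 pairs: in the zero-point-corrected energy the ranking comes out the same in 77, opposite in none, too close to call in 5; that count includes this pair.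

If the pair is a new one of this class, the difference in electronic energy is kept as the estimate in the zero-point-corrected energy, with 0.5 kcal/mol either way covering eight cases out of ten; the lower member stays the lower in 77 of 82 pairs that can be ranked; for a single reaction energy the median shift is 4.8 kcal/mol, two times the difference's 0.3 kcal/mol or more; the 0.5 kcal/mol reflects how the differences scatter, not how accurate the harmonic treatment is.

This pair: a change of 0.2 kcal/mol in the difference, within the 0.5 kcal/mol that covers eight pairs in ten; and the acetoxy member keeps the lower reaction energy from electronic energy to the zero-point-corrected energy.

How often such an estimate holds was counted on some computed cases of the class; for further cases it may hold less often.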